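`[Rh+2:4]<-1<-2<-3<-4([O:6]C(=[O:2])C(C)(C)C)(<-[c]5(C)[c]4([c-]1([c]2([c]53C)C)C)C)<-[n:3]1c(c(ccc1-c1[cH:5]cccc1)OCCOc1ccc(cc1Cl)Cl)Br`

Look first at what both sides share: Rh4 keeps N3 of the pyridine ring and O6 of the carboxylate, bromine stays on the ring carbon beside N3, and the oxygen chain still runs out to the dichlorophenyl ring. Here is the step: `[Rh+2:4]<-1<-2<-3<-4([O:6]C(=[O:2])C(C)(C)C)(<-[c]5(C)[c]4([c-]1([c]2([c]53C)C)C)C)<-[n:3]1c(c(ccc1-c1[cH:5]cccc1)OCCOc1ccc(cc1Cl)Cl)Br>>[Rh+2:4]1<-2<-3<-4<-5(<-[n:3]6c(c(OCCOc7c(Cl)cc(cc7)Cl)ccc6-c6cccc[c:5]61)Br)(<-[c]1([c]2([c-]5([c]3([c]41C)C)C)C)C)<-[O:6]=C([OH:2])C(C)(C)C` Both geometries and energies were obtained with a neural network potential named OrbMol v2. What sits on the metal? At the start Rh4 holds pentamethylcyclopentadienyl and pivalate. Which atoms move? In the drawing Rh4-C5 and H5-O2 form while C5-H5 breaks. What happens here is a metalation of an aromatic carbon by rhodium, with the proton passed to a bound carboxylate. The new bond closes a five-membered ring of Rh4, N3, two ring carbons and C5, with C5 belonging to the phenyl ring on the other carbon beside N3. Keep your eye on C5, H5 and O2, and on the metal.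

The drawing leaves some things open, and three points carry the story: the reactant form, the transition state, the product form. Is C5 free of the metal at the start? At the start C5 touches Rh4, though no bond is drawn. How does the metal reach C5? At the saddle point Rh4-C5 reads 2.22 Å; it is 2.62 Å in the reactant form and 2.03 Å in the product form. And the travelling hydrogen? In the reactant form C5-H5 is 1.09 Å, at the saddle point 1.32 Å. At the saddle point H5-O2 is 1.32 Å, in the product form 0.98 Å. The angle C5-H5-O2 is 167° at the transition state. What do the atoms that stay on the metal do? In the reactant form Rh4-O6 is 2.04 Å, at the saddle point 2.10 Å, in the product form 2.16 Å. Rh4-N3 is 2.16 Å in the reactant form, 2.17 Å at the saddle and 2.14 Å in the product form. How do the angles at the metal read? The angle N3-Rh4-C5 is 77° in the transition state and 78° in the product form, and the angle O6-Rh4-C5 is 99° in the transition structure.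

Now the energies. OrbMol v2 imitates ωB97M-V/def2-TZVPD, and a small network taught at that level on like steps corrected its electronic energies. Zero-point energy is missing from the electronic energies, while a hydrogen moves in this step. Gas-phase electronic energy is meant, measured from the starting minimum. How steep is the climb? The path passes through a saddle point 7.9 kcal/mol above the start. A single initial conformer stands behind the barrier. And the far side? The second minimum sits 8.3 kcal/mol below the first, which leaves a return barrier of 16.2 kcal/mol. Where does the count begin? Opening the carboxylate chelate comes before this step and is not in the barrier. The complex holds one positive charge in all, and the counterion was left out. What of the rest of the cycle? Just this step of the cycle was computed.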